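A: What the forecaster could see was the drawn reaction, `C[N:6](C)[CH:4](C)[CH3:9]>>C[N+:6](C)=[C-:4]C.[CH4:9]`, the list of changing bonds, and the method. What it could not see was any number from the calculation.

B: Read the structures to me before we hear its reasoning.

A: In the reactant `C[CH:4]([CH3:9])[N:6](C)C`, C4 carries H4, the methyl carbon C9, a second methyl group and N6. In the products, the former H4 sits on C9 as methane, `[CH4:9]`, and what remains is `C[C-:4]=[N+:6](C)C`, drawn with a formal negative charge on C4 and a formal positive charge on N6. C4-H4 breaks, C4-C9 breaks, C9-H4 forms. The reacting atoms make a ring of three at the saddle point.

B: How did the forecaster get to a barrier?

A: The forecaster reasoned that two bonds break against one that forms, and it reasoned that donation from nitrogen would soften the cost only in part. It expected a strongly uphill step. The forecaster thought the back reaction, insertion of the carbon centre into methane, would have a barrier of its own. The forward barrier was expected to be that reverse barrier stacked on the reaction energy.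

B: And the look of the transition state?

A: The forecaster argued that so uphill a step should have a late, product-like transition state. It expected H4 to bridge the two carbons and to sit nearer C9 than C4, with methane close to assembled.

The RGD1 data set gives the saddle point and the energies: electronic energies at B3LYP-D3/TZVP in the gas phase, each side as the set optimised it, each molecule on its own. Ours, on the set's geometries, are the bond orders (Wiberg, IAO basis) and the IAO charges, at B3LYP-D3(BJ)/def2-SVP. The set assigned the saddle point to this reaction with a trained classifier, and it reports no path followed from it at a DFT level.

B: Geometry, then. Where is H4 relative to its new partner?

A: The optimised saddle point has C9-H4 measuring 1.55 Å at the transition state. On that distance, the forecast of 1.25 Å for C9-H4 came out 0.30 Å too short.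

B: And to the carbon it leaves?

A: There the structure shows C4-H4 measuring 1.19 Å. The forecast of 1.45 Å for C4-H4 came out 0.26 Å too long.

B: What about the carbon-carbon bond?

A: The calculation finds C4-C9 measuring 2.41 Å, with a bond order of 0.48 for C4-C9. In shares of the change: C4-C9 has made 52% of its change in bond order, while C9-H4 has made 27% of its change in bond order and C4-H4 has made 28% of its change in bond order.

B: Averaged?

A: The three forming and breaking bonds have made 36% of their change in bond order on average. As to the character of the saddle point, the blind forecast that the transition state would be late does not hold: the saddle point is early.

B: Now the energies. How much does the step cost overall?

A: The computed products give a reaction energy of 44.8 kcal/mol.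

B: And the way back?

A: For the insertion direction there is a reverse barrier above the separate products that comes to 26.6 kcal/mol.

B: Which leaves the forward height.

A: The elimination faces a 71.4 kcal/mol barrier above the reactant. Against this figure, the blind forecast of 95.0 kcal/mol for the barrier came out 23.6 kcal/mol too high.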